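A: Look at the groups in `O=C(c1ccccc1OC(CC[C:2](C(Oc1c(C(OC)=O)cccc1)=O)=[CH2:9])=O)OC.[C:7](C)(C)C>>c1cccc(c1OC(=O)CC[C:2](C(=O)Oc1c(cccc1)C(OC)=O)[CH2:9][C:7](C)(C)C)C(OC)=O`. C2 carries an aryl ester group and a chain of two methylene groups, C9 is a bare methylene, and C7 bears three methyl groups.

B: Which bonds change?

A: C9-C7 forms, and C9-C2 becomes a single bond. The step is an addition of a carbon radical at the unsubstituted end of an alkene that bears a carbonyl group.

B: What should one expect from these structures?

A: The forecaster reasoned that the tert-butyl radical was strongly nucleophilic and that the conjugated aryl ester made the alkene electron-poor. It expected this polar match to lower the barrier. The forecaster reasoned that the aromatic esters would give the radical considerable dispersion contact before reaction, and that the transition state would keep only some of it. It expected that lost contact to add to the barrier. The forecaster thought the step clearly exothermic, so it expected an early transition state with a long forming bond. The forecaster expected the tertiary centre to push that bond toward the longer end of the usual range.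

B: How long is that bond at the saddle point?

A: The optimised structure shows C9-C7 of length 2.38 Å in the transition state, together with a C9-C2 distance of 1.35 Å in the transition state. Beside these stand C9-C2 at 1.33 Å at the start of the path and C9-C2 at 1.49 Å at the path's end. The blind guess of 2.35 Å for C9-C7 in the transition structure proved 0.03 Å too short.

B: And how high is the climb?

A: Gas-phase electronic energy is meant, measured from the complex of both partners. The geometries and energies stem from a neural network potential named OrbMol v2. The calculation yields a barrier that comes to 1.2 kcal/mol. The blind guess of 6.5 kcal/mol for the barrier came out 5.3 kcal/mol too high. Just one starting arrangement and conformer of the partners was followed.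

B: What about the product side?

A: This step carries a reaction energy of -29.1 kcal/mol from one end of the path to the other. The potential aims to copy ωB97M-V/def2-TZVPD.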